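What goes on in this step, `C[C:2](=[CH2:1])[C:5](C1OCCO1)=[N+:6]=[N-:3]>>C[C:2]1=[C:5](C2OCCO2)[N:6]=[N:3][CH2:1]1`, and how high is its barrier?

Start with the bonds, reading the two drawings side by side. Exactly one new bond appears: C1-N3 forms, joining the methylene end of the alkene to the terminal nitrogen of the diazo group. Nothing is drawn as breaking outright. Instead, the carbon-carbon double bond shifts along the chain: C1-C2 drops to a single bond and C2-C5 rises to a double bond, while C5-N6 drops to a single bond. N6-N3 is drawn double on both sides. The product therefore has a new ring that holds C1, C2, C5, N6 and N3.

The step drawn here, read from left to right, is a 1,5-electrocyclisation of a vinyldiazo compound to a 3H-pyrazole.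

Next, look at what sits on these atoms. C1 carries two hydrogens, C2 a methyl group, and C5 the dioxolane ring, which stays intact throughout. N6 bears a formal positive charge and N3 a formal negative one.

That leaves several open questions. How close have the two ends of the chain come at the saddle point? The computed path has C1-N3 measuring 2.18 Å at the transition state and C1-N3 measuring 1.47 Å at the product end of the path.

How far has each bond changed by then? For this question, note that the bond orders are of Wiberg's kind, in the IAO basis and the charges are IAO charges, at B3LYP-D3(BJ)/def2-SVP. The saddle point has C1-N3 with a bond order of 0.45 at the transition state, and C1-N3 has made 40% of its change in bond order. Along the carbon chain, the structure shows C1-C2 with a bond order of 1.43 and C2-C5 with a bond order of 1.35. The two nitrogens show N6-N3 with a bond order of 2.08.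

Does charge shift on the two atoms that are joining? The carbon end has -0.34 e on C1 at the reactant end of the path and -0.34 e on C1 at the transition state. The nitrogen end has -0.11 e on N3 at the reactant end of the path and -0.09 e on N3 at the transition state.

Where does the saddle point lie between reactant and product? This is a central transition state. Does the path pause anywhere on the way? The path runs in one stage.

Now we can turn to the energies, and here the level is ωB97M-V/def2-TZVP//B3LYP-D3(BJ)/def2-SVP in the gas phase, energies are told in electronic energy and a barrier is measured from the reactant at its lowest located minimum, save where something else is named. How high is the climb? The calculation gives a barrier that comes to 26.0 kcal/mol above the reactant at its lowest located minimum, in electronic energy at ωB97M-V/def2-TZVP//B3LYP-D3(BJ)/def2-SVP in the gas phase. And where does the step end? It ends with a -14.2 kcal/mol reaction energy between the reactant and the product, each at its lowest located minimum, in electronic energy at ωB97M-V/def2-TZVP//B3LYP-D3(BJ)/def2-SVP in the gas phase.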